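Let us put the two reactants on the board, `c1coc([C@:3]23[CH:2]=[CH:10][C@H:8]([CH:1]=[CH:4]2)[CH2:6][CH2:9]3)c1` and `Fc1ccccc1[C@:3]12[CH:4]=[CH:1][C@H:8]([CH:10]=[CH:2]1)[CH2:6][CH2:9]2`. Each is a bicyclic diene with two bridgehead carbons, C3 and C8. C3 carries the group we vary, 2-furyl in one member and 2-fluorophenyl in the other, and C8 carries a hydrogen. Three bridges run between the bridgeheads: C4 and C1, C2 and C10, and the saturated pair C9 and C6. Two bonds break, C3-C9 and C8-C6, and the saturated pair leaves as ethylene, `C=C`. The six carbons that stay behind end up as the benzene ring of `c1ccc(-c2ccco2)cc1` or `Fc1ccccc1-c1ccccc1`. The one change we have made sits directly on an atom that loses a bond.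

What would one expect from the structures alone? The forecaster reasoned that C3 flattens on the way to the transition state and that the ring on it starts to conjugate there. A 2-furyl group should act as a strong pi donor and should lie nearly coplanar with the forming benzene ring. A 2-fluorophenyl group was expected to conjugate more weakly, and its ortho fluorine should twist it out of that plane and draw electrons away by induction. The forecaster concluded that the 2-furyl member would have the lower barrier. The forecaster reasoned that the group stands on only one of the two bridgeheads and that forming the benzene ring carries the reaction, so the gap between the members should be kept in check.

What follows is electronic energy at ωB97M-V/def2-TZVP on geometries from B3LYP-D3(BJ)/def2-SVP in the gas phase wherever nothing else is named, with each barrier counted from the reactant at its lowest located minimum. On the order of the two members, the blind forecast that the 2-furyl member would have the lower barrier holds: the barrier in electronic energy above the reactant at its lowest located minimum at ωB97M-V/def2-TZVP//B3LYP-D3(BJ)/def2-SVP in the gas phase for the 2-fluorophenyl member, 34.1 kcal/mol, is higher than that for the 2-furyl member, 32.6 kcal/mol. The blind forecast of 1.2 kcal/mol for the gap by which the 2-furyl member would lie below the other, both barriers taken in electronic energy above the reactant at its lowest located minimum at ωB97M-V/def2-TZVP//B3LYP-D3(BJ)/def2-SVP in the gas phase, came out 0.3 kcal/mol too small, which counts as a hit. Going from the 2-furyl group to the 2-fluorophenyl group on C3, the barrier in electronic energy above the reactant at its lowest located minimum at ωB97M-V/def2-TZVP//B3LYP-D3(BJ)/def2-SVP in the gas phase of the 2-fluorophenyl member lies 1.5 kcal/mol above that of the 2-furyl member.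

Now we look at the transition state of each member. By bond order is meant the Wiberg bond order in the IAO basis, by charge the IAO charge, at B3LYP-D3(BJ)/def2-SVP. For its place along the path, the transition state is central in both members. The change on C3 sends us straight to C3-C9, the bond at the substituted bridgehead, and then to C8-C6 at the other bridgehead. How far has each bond come, and what charge sits on C3, C8, C6 and C9? The two members are about the same in the share of its change in bond order that C3-C9 has made, the share of its change in bond order that C8-C6 has made, the charge on C3, the charge on C8, the charge on C6 and the charge on C9, all at the transition state.

And where does the step end, once ethylene has left? The reaction energy in electronic energy between the separate, relaxed molecules of the two sides at ωB97M-V/def2-TZVP//B3LYP-D3(BJ)/def2-SVP in the gas phase for the 2-furyl member, -2.1 kcal/mol, and that for the 2-fluorophenyl member, -1.3 kcal/mol, are about the same. We close by setting the two barriers side by side once more: the barrier in electronic energy above the reactant at its lowest located minimum at B3LYP-D3(BJ)/def2-SVP in the gas phase for the 2-fluorophenyl member, 26.2 kcal/mol, is higher than that for the 2-furyl member, 24.7 kcal/mol.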